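The structures of `ClC(Cl)(Cl)[C:4]([O:8][C@@H:3](c1ccccn1)[CH:1]=[CH2:5])=[NH:6]>>ClC(Cl)(Cl)[C:4](=[O:8])[NH:6][CH2:5]/[CH:1]=[CH:3]\c1ccccn1` show at once which groups sit at the reacting atoms. C3 carries a pyridine ring, the oxygen O8 and the alkene C1-C5. C4 carries a trichloromethyl group and is bound to O8 and to the imine nitrogen N6. In the product, the pyridine ring stands on a cis alkene, and C4 bears N6 and a carbonyl oxygen. The step drawn here, read from left to right, is a [3,3]-sigmatropic rearrangement of an allylic imidate to an amide (the Overman type). N6-C5 forms and O8-C3 breaks. C4-O8 rises to a double bond and C3-C1 rises to a double bond, while N6-C4 drops to a single bond and C1-C5 drops to a single bond. The reacting atoms form a ring of six atoms at the transition state, in a chair.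

From the structures one would expect a strongly downhill step. The forecaster reasoned that a carbon-oxygen double bond would repay the loss of a carbon-nitrogen double bond. Conjugation of the new alkene with the pyridine ring should add further stabilization. The forecaster thought the cis geometry would take some of that gain back. The trichloromethyl group was thought to ease the barrier by weakening the carbon-oxygen bond. The pyridine ring should ease it too by stabilizing positive charge building at C3. The forecaster reasoned that the path to the cis alkene would cost energy by forcing the ring into a pseudoaxial position.

From here on, unless something else is named, an energy here is an electronic energy at ωB97M-V/def2-TZVP on geometries from B3LYP-D3(BJ)/def2-SVP in the gas phase and a barrier is counted from the reactant at its lowest located minimum. The calculation finds a barrier that comes to 35.2 kcal/mol in electronic energy above the reactant at its lowest located minimum at ωB97M-V/def2-TZVP//B3LYP-D3(BJ)/def2-SVP in the gas phase. The blind forecast of 26.0 kcal/mol for the barrier in electronic energy above the reactant at its lowest located minimum at ωB97M-V/def2-TZVP//B3LYP-D3(BJ)/def2-SVP in the gas phase proved 9.2 kcal/mol too low.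

That count has one alternative here. The same saddle point, taken from the other starting point, carries a barrier that comes to 28.5 kcal/mol in electronic energy above the minimum at the reactant end of the path at ωB97M-V/def2-TZVP//B3LYP-D3(BJ)/def2-SVP in the gas phase.

The saddle point can also be reread at other levels. Keeping the structures of the saddle point and of the minima on both sides as B3LYP-D3(BJ)/def2-SVP gave them, the barrier in electronic energy above the reactant at its lowest located minimum in the gas phase is 27.0 kcal/mol at B3LYP-D3(BJ)/def2-SVP, 35.0 kcal/mol at M06-2X/6-311+G(d,p), 35.3 kcal/mol at M06-2X/6-31G(d), 31.4 kcal/mol at PBE0-D3(BJ)/def2-SVP and 35.2 kcal/mol at ωB97M-V/def2-TZVP. Each shift from the geometries' own level can be stated separately. Set against B3LYP-D3(BJ)/def2-SVP, PBE0-D3(BJ)/def2-SVP//B3LYP-D3(BJ)/def2-SVP raises the barrier, counted from the reactant at its lowest located minimum, by 4.4 kcal/mol; both barriers are in electronic energy in the gas phase. In the same comparison, set against B3LYP-D3(BJ)/def2-SVP, M06-2X/6-31G(d)//B3LYP-D3(BJ)/def2-SVP raises the barrier, counted from the reactant at its lowest located minimum, by 8.3 kcal/mol; both barriers are in electronic energy in the gas phase. Likewise, set against B3LYP-D3(BJ)/def2-SVP, M06-2X/6-311+G(d,p)//B3LYP-D3(BJ)/def2-SVP raises the barrier, counted from the reactant at its lowest located minimum, by 8.0 kcal/mol; both barriers are in electronic energy in the gas phase.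

The step ends with a reaction energy that comes to -20.0 kcal/mol in electronic energy between the reactant and the product, each at its lowest located minimum at ωB97M-V/def2-TZVP//B3LYP-D3(BJ)/def2-SVP in the gas phase. The blind forecast of -21.0 kcal/mol for the reaction energy in electronic energy between the reactant and the product, each at its lowest located minimum at ωB97M-V/def2-TZVP//B3LYP-D3(BJ)/def2-SVP in the gas phase proved 1.0 kcal/mol too low, which counts as a hit. The path itself has a reaction energy that comes to -26.8 kcal/mol in electronic energy between the minima at the two ends of the path at ωB97M-V/def2-TZVP//B3LYP-D3(BJ)/def2-SVP in the gas phase. The geometries' own level gives a reaction energy that comes to -34.5 kcal/mol in electronic energy between the minima at the two ends of the path at B3LYP-D3(BJ)/def2-SVP in the gas phase.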